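`O=[N+]([O-])c1ccc(-c2cccc(-[c:2]3[o:1][c:9](=O)[s:6][n:8]3)c2)cc1`

Which bonds change in the step drawn here, how far does its barrier differ between two kinds of calculation on one set of geometries, and what allowance carries over to a next step of its class? As drawn, C2 of the reactant bears a benzene ring and C9 bears a carbonyl oxygen: `O=[N+]([O-])c1ccc(-c2cccc(-[c:2]3[o:1][c:9](=O)[s:6][n:8]3)c2)cc1>>O=[C:9]=[O:1].O=[N+]([O-])c1ccc(-c2cccc([C:2]#[N+:8][S-:6])c2)cc1`. As drawn, from left to right, this step is a loss of carbon dioxide from a 1,3,4-oxathiazol-2-one to a nitrile sulfide. The reactant holds a ring of five atoms: two carbons, one oxygen, one sulfur and one nitrogen. Around that ring the atoms stand in the order C2, O1, C9, S6, N8, and N8 closes the ring onto C2. C2 has O1 and N8 as its ring neighbours, and its third neighbour is the benzene ring outside. C9 stands between O1 and S6. S6 and N8 carry no substituent, and none of the ring atoms bears a formal charge as drawn. The benzene ring on C2 carries, meta to C2, a second benzene ring, and that second ring carries a nitro group para to the bond between the two rings. Both benzene rings and the nitro group stand unchanged on the two sides of the arrow. Two bonds break, C2-O1 and S6-C9, both of them in the ring, so the ring opens at two places and gives two fragments. C9-O1 rises to a double bond, and C9 with its two oxygens is carbon dioxide, `O=C=O`. The other product is `O=[N+]([O-])c1ccc(-c2cccc([C:2]#[N+:8][S-:6])c2)cc1`, where C2-N8 is drawn as a triple bond, N8 bears a formal positive charge, and S6, bonded to N8 alone, bears a formal negative charge. Geometries from B3LYP-D3(BJ)/def2-SVP; on them electronic energies in the gas phase, barriers from the reactant at its lowest located minimum. This step's barrier reads 34.5 kcal/mol at B3LYP/def2-SVP and 34.2 kcal/mol at B3LYP-D3(BJ)/def2-SVP, a move by -0.3 kcal/mol. The class's own record, 97 steps computed alike: a median move of -0.2 kcal/mol, eight of ten from -0.4 kcal/mol to -0.1 kcal/mol: this step lies inside that span. The class's median move, -0.2 kcal/mol, is small: what counts on a next step of this class computed alike is the allowance: the barrier at B3LYP/def2-SVP with the median added came within 0.2 kcal/mol of the barrier at B3LYP-D3(BJ)/def2-SVP in eight of ten or more of these steps. Held against this step: the sum, 34.3 kcal/mol, lies 0.1 kcal/mol from the barrier at B3LYP-D3(BJ)/def2-SVP, 34.2 kcal/mol: inside the allowance. This step's barrier is better taken from ωB97M-V/def2-TZVP, which on the same geometries gives 42.0 kcal/mol.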